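`C[S@:1]([CH2:3][C:7](C=O)=[CH2:6])=[O:9]`

What does putting a (methoxycarbonyl)methyl group on C7 in the place of a formyl group do to the barrier and to the transition state of this shift of an allyl group from sulfur to oxygen?

Five reacting atoms, S1, C3, C7, C6 and O9, form the ring at the transition state, for the formyl member `C[S@:1]([CH2:3][C:7](C=O)=[CH2:6])=[O:9]>>C[S:1][O:9][CH2:6][C:7](C=O)=[CH2:3]` as for the (methoxycarbonyl)methyl member `COC(=O)C[C:7](=[CH2:6])[CH2:3][S@@:1](C)=[O:9]>>COC(=O)C[C:7]([CH2:6][O:9][S:1]C)=[CH2:3]`. In the reactant S1 carries both C3 and O9, C3 is joined to C7, and C7 is double-bonded to C6, the terminal methylene carbon. In the step C6-O9 forms and C3-S1 breaks. C7-C3 rises to a double bond, C6-C7 drops to a single bond, and S1-O9 drops to a single bond.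

The two partners differ in the group on C7 and in nothing else. That group sits on a ring atom whose two ring bonds change order, and it stands next to both C3 and C6, the carbon ends of the bond that breaks and of the bond that forms. How high is the barrier in each member? What happens at each saddle point to the bond that forms and to the bond that breaks?

Barriers are counted from the reactant at its lowest located minimum; unless something else is named they are given in electronic energy, in the gas phase, at ωB97M-V/def2-TZVP//B3LYP-D3(BJ)/def2-SVP. In the calculation, going from the formyl member to the (methoxycarbonyl)methyl member raises the barrier in electronic energy above the reactant at its lowest located minimum at ωB97M-V/def2-TZVP//B3LYP-D3(BJ)/def2-SVP in the gas phase by 5.7 kcal/mol, from 24.2 kcal/mol to 29.9 kcal/mol.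

Now the two saddle points. Bond orders are Wiberg bond orders in the IAO basis, at B3LYP-D3(BJ)/def2-SVP. Take C6-O9, the bond that forms at the methylene end next to C7. C6-O9 at the transition state of the (methoxycarbonyl)methyl member, 2.07 Å, is longer than that bond at the transition state of the formyl member, 1.91 Å. In bond order, the share of its change in bond order that C6-O9 has made at the transition state of the formyl member, 47%, is larger than that at the transition state of the (methoxycarbonyl)methyl member, 38%. Then comes C3-S1, the bond that breaks on the other side of C7. C3-S1 at the transition state of the formyl member, 2.34 Å, is shorter than that bond at the transition state of the (methoxycarbonyl)methyl member, 2.51 Å. On the bond-order count, the share of its change in bond order that C3-S1 has made at the transition state of the formyl member, 44%, is smaller than that at the transition state of the (methoxycarbonyl)methyl member, 58%.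

How evenly do the two bonds change within each member? C6-O9 and C3-S1 are about equally far along at the transition state of the formyl member, whereas at the transition state of the (methoxycarbonyl)methyl member, C3-S1 is further along than C6-O9. Where on the path do the saddle points stand? The transition state is central in both members.

The step ends at the open-chain products `[CH2:3]=[C:7](C=O)[CH2:6][O:9][S:1]C` and `[CH2:3]=[C:7]([CH2:6][O:9][S:1]C)CC(=O)OC`, each with a new carbon-oxygen bond and a double bond between C7 and C3. For the two ends of the step, the reaction energy in electronic energy between the separate, relaxed molecules of the two sides at ωB97M-V/def2-TZVP//B3LYP-D3(BJ)/def2-SVP in the gas phase for the (methoxycarbonyl)methyl member, 2.1 kcal/mol, is lower than that for the formyl member, 3.5 kcal/mol.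

Does the C6-O9 distance at the transition state go along with the barrier here?

In this pair the lower barrier in electronic energy above the reactant at its lowest located minimum at ωB97M-V/def2-TZVP//B3LYP-D3(BJ)/def2-SVP in the gas phase goes with the shorter C6-O9 distance at the transition state.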